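Question: for the ring closure of `C[c:5]1o[c:3](N)[c:9](N)[c:2]1C` to `CC1=C(N)C2(N)OC12C`, how high is the barrier, and how does that number move when the level of theory is changed while the geometries are kept?

The answer begins with the bonds. One new bond is made: C3-C5 forms. C3 and C5 are the two ring carbons that flank the ring oxygen, so once they are joined these three atoms make up an epoxide ring, and C3, C5, C2 and C9 make up a four-membered carbon ring next to it. Inside that carbon ring C3-C9 drops to a single bond. C5-C2 drops to a single bond too. C9-C2 rises to a double bond. With labels the step is `C[c:5]1o[c:3](N)[c:9](N)[c:2]1C>>C[C:5]12O[C:3]1(N)[C:9](N)=[C:2]2C`. C5 and C2 each carry a methyl group, C3 and C9 each an amino group, and these four groups stay where they are. At the saddle point the reacting atoms form the four-membered carbon ring, while C3 and C5 also form a ring of three atoms with the spectator oxygen.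

The saddle point and the minima on both sides of it were optimised at B3LYP-D3(BJ)/def2-SVP; every other level enters as a single point on those structures. Three things are open. How high is the climb at the geometry's own level? What do the other levels give for it? By how much does each of them shift the number?

A convention comes first: unless something else is named, an energy here is an electronic energy at B3LYP-D3(BJ)/def2-SVP in the gas phase, and a barrier is counted from the minimum at the reactant end of the path.

For the climb out of the furan minimum, the calculation finds that the barrier in electronic energy above the minimum at the reactant end of the path in the gas phase, always with the saddle point and the minima on both sides as optimised at B3LYP-D3(BJ)/def2-SVP, comes to 88.1 kcal/mol at B3LYP-D3(BJ)/def2-SVP, 88.4 kcal/mol at B3LYP/def2-SVP, 88.3 kcal/mol at M06-2X/def2-TZVP and 87.4 kcal/mol at ωB97M-V/def2-TZVP.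

The energy of the bicyclic product is the next question. At the geometry's own level the calculation gives a reaction energy of 60.4 kcal/mol in electronic energy between the minima at the two ends of the path at B3LYP-D3(BJ)/def2-SVP in the gas phase. Leaving out the dispersion term gives a reaction energy of 59.8 kcal/mol in electronic energy between the minima at the two ends of the path at B3LYP/def2-SVP//B3LYP-D3(BJ)/def2-SVP in the gas phase. The next level in the row gives a reaction energy of 57.5 kcal/mol in electronic energy between the minima at the two ends of the path at M06-2X/def2-TZVP//B3LYP-D3(BJ)/def2-SVP in the gas phase. The remaining one gives a reaction energy of 55.7 kcal/mol in electronic energy between the minima at the two ends of the path at ωB97M-V/def2-TZVP//B3LYP-D3(BJ)/def2-SVP in the gas phase.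

Now the shifts of the barrier, taken in the same order. For the dispersion term, at B3LYP-D3(BJ)/def2-SVP, in electronic energy, the D3(BJ) dispersion term moves the barrier, counted from the minimum at the reactant end of the path, by 0.4 kcal/mol, which counts as about the same. Next, set against B3LYP-D3(BJ)/def2-SVP, M06-2X/def2-TZVP//B3LYP-D3(BJ)/def2-SVP moves the barrier, counted from the minimum at the reactant end of the path, by 0.3 kcal/mol, which counts as about the same, both in electronic energy in the gas phase. Finally, set against B3LYP-D3(BJ)/def2-SVP, ωB97M-V/def2-TZVP//B3LYP-D3(BJ)/def2-SVP moves the barrier, counted from the minimum at the reactant end of the path, by 0.6 kcal/mol, which counts as about the same, both in electronic energy in the gas phase.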